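Read this step from the amino group at the far end of the aryl tail toward the metal: `[Pd+:1]<-1<-2(<-[CH2:3]=[CH:4]2C(=O)OC)([c:6]2cc3c(cc2)nc(s3)N(CC#N)S(c2ccc(cc2)N)(=O)=O)<-[P:2](CC[P:5]1(C)C)(C)C>>[Pd+:1]<-1<-2<-3(<-[P:2](C)(C)CC[P:5]1(C)C)[C@H:4]([CH2:3][c:6]13cc3c(c[cH]21)nc(s3)N(S(c1ccc(cc1)N)(=O)=O)CC#N)C(=O)OC`. An arrow in the drawing marks a ligand atom that lends electrons to the metal, and neighbouring carbons with arrows are held side-on as one unit. That amino group sits on a benzene ring, which also carries a sulfonyl group. The sulfonyl sulfur joins a nitrogen that holds a cyanomethyl group and the thiazole ring of a benzothiazole. The benzene half of that benzothiazole ends at C6, which is bonded to Pd1. In the starting complex Pd1 bears bis(dimethylphosphino)ethane, and the same metal holds the alkene C3-C4, whose C4 bears a methyl ester. The system is a singly charged cation, computed without a counterion. What happens here is the shift of an aryl carbon from cationic palladium to a bound alkene. In the drawing C6-C3 forms while Pd1-C3 breaks and Pd1-C6 loosens. The neural network potential OrbMol v2 yielded both energies and geometries. The alkene starts near the plane of the other ligands, so no turn from an upright form is in the barrier.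

The forecaster saw the structures, the type of step, the method and a remark on the start, and no number. The forecaster read the metal as a cationic, square-planar centre held tight by a small, strongly donating diphosphine whose methyl groups added little strain. Only a modest rotation and slippage seemed needed to bring C3 toward C6, and the forecaster sent the aryl carbon to the unsubstituted end of the alkene, leaving the metal on the ester-bearing C4, the favoured orientation for an acrylate. The forecaster judged that a strong phosphine donor across from C6 would weaken that metal-carbon bond, that the electron-poor alkene would accept the aryl group, and that the aryl pi system could keep touching the metal through a three-centre saddle point, which together pointed to a moderate barrier. At the saddle point the forecaster pictured the new carbon-carbon bond still long and Pd1-C6 stretched only a little, as C6 stayed strongly held. Trading a carbon-carbon pi bond for a sigma bond, with the ring partly filling the vacant site, made the step look clearly downhill to the forecaster.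

Turn first to the atoms that move in the calculation. At the transition state C6-C3 measures 2.08 Å; it is 2.70 Å at the start and 1.52 Å at the end. Pd1-C6 goes from 2.06 Å at the start to 2.13 Å in the transition state. Pd1-C3 runs from 2.34 Å at the start to 2.31 Å at the saddle and to 2.74 Å at the end. C4-C3 goes from 1.36 Å at the start to 1.42 Å at the saddle point and to 1.53 Å at the end, and Pd1-C4 goes from 2.15 Å in the transition state to 2.10 Å at the end. The angle C6-Pd1-C4 passes from 106° at the start to 92° in the transition structure. Pd1-P2 reads 2.30 Å in the transition structure, against 2.36 Å at the start and 2.24 Å at the end, and Pd1-P5 is 2.26 Å at the start, 2.30 Å at the transition state and 2.37 Å at the end. On Pd1, C6 lies opposite P2 at the start and C4 opposite P5 at the end; rearranged forms were not computed. OrbMol v2 aims to copy ωB97M-V/def2-TZVPD; a small network taught at this level on similar steps corrected its electronic energies. The ring that moved stays on Pd1 at the end, side-on through C6 and its neighbour. Gas-phase electronic energy is meant, measured from the starting minimum, unless said otherwise. The step has an activation barrier of 5.0 kcal/mol in electronic energy. The path began from one starting conformer. The same climb carries a free energy barrier of 5.1 kcal/mol at 298 K and one atmosphere (Grimme's treatment of low modes). The step ends 27.7 kcal/mol below its start in electronic energy, and the free energy of the step at 298 K comes to -25.4 kcal/mol. The profile also holds a barrier of 32.7 kcal/mol in electronic energy for the way back. The correction enters the electronic energy only, and the thermal terms are the potential's own.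

Now the forecast gets its marks. For the barrier in electronic energy the forecast stood at 14.5 kcal/mol, 9.5 kcal/mol too high. The guess for end minus start in electronic energy, -15.0 kcal/mol, lay 12.7 kcal/mol too high. For C6-C3 in the transition structure the forecast was 2.05 Å, 0.03 Å too short. For Pd1-C6 in the transition state the guess, 2.13 Å, equals what was computed. Only this one step of the cycle was computed.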